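`F[C:7]([CH:8]=[CH2:4])=[CH2:1].C[C:3](c1ncco1)=[S:9]`

Six reacting atoms form the ring in which the bonds change: C1, C7, C8 and C4 of one molecule, C3 and S9 of the other. The step as drawn is `F[C:7]([CH:8]=[CH2:4])=[CH2:1].C[C:3](c1ncco1)=[S:9]>>C[C@@:3]1(c2ncco2)[CH2:4][CH:8]=[C:7](F)[CH2:1][S:9]1`. The step drawn here, read from left to right, is a hetero-Diels-Alder reaction of a diene with a thiocarbonyl compound. Two bonds form, C4-C3 and C1-S9. C3-S9 drops to a single bond, as do C4-C8 and C7-C1, and C8-C7 rises to a double bond. The transition state is endo.

What has to be known about this step? How high is its barrier, and which of several correct numbers carries that name? Any answer needs a convention: energies are given in electronic energy at ωB97M-V/def2-TZVP//B3LYP-D3(BJ)/def2-SVP in the gas phase and a barrier is counted from the separated molecules, unless something else is named. On that footing, the calculation finds a barrier that comes to 12.3 kcal/mol in electronic energy above the separated molecules at ωB97M-V/def2-TZVP//B3LYP-D3(BJ)/def2-SVP in the gas phase.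

What happens when the vibrations enter? With the zero-point term included, the same saddle point has a barrier that comes to 13.5 kcal/mol in electronic energy with zero-point energy above the separated molecules at ωB97M-V/def2-TZVP//B3LYP-D3(BJ)/def2-SVP in the gas phase. Does enthalpy alter the picture? Here the step shows a barrier that comes to 13.0 kcal/mol in enthalpy above the separated molecules at ωB97M-V/def2-TZVP//B3LYP-D3(BJ)/def2-SVP in the gas phase. And free energy? The computed value is a barrier that comes to 26.6 kcal/mol in free energy (harmonic, 1 atm) above the separated molecules at ωB97M-V/def2-TZVP//B3LYP-D3(BJ)/def2-SVP in the gas phase.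

That figure treats every vibration as harmonic, so the treatment of the soft ones needs checking. The treatment of low modes after Grimme places each vibration's entropy between that of a harmonic oscillator and that of a free rotor, nearer the rotor the softer the vibration, while zero-point energy and enthalpy stay harmonic. This treatment yields a barrier that comes to 27.3 kcal/mol in free energy (low modes after Grimme, 1 atm) above the separated molecules at ωB97M-V/def2-TZVP//B3LYP-D3(BJ)/def2-SVP in the gas phase.

The standard state is still open. For the harmonic case, the alternative state gives a barrier that comes to 24.7 kcal/mol in free energy (harmonic, 1 M) above the separated molecules at ωB97M-V/def2-TZVP//B3LYP-D3(BJ)/def2-SVP in the gas phase. With the Grimme treatment, the same state gives a barrier that comes to 25.4 kcal/mol in free energy (low modes after Grimme, 1 M) above the separated molecules at ωB97M-V/def2-TZVP//B3LYP-D3(BJ)/def2-SVP in the gas phase.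

One question remains about the method itself: what do other levels make of identical structures? Keeping the structures of the saddle point and of the minima on both sides as B3LYP-D3(BJ)/def2-SVP gave them, the barrier in electronic energy above the separated molecules in the gas phase is 7.0 kcal/mol at B3LYP-D3(BJ)/def2-SVP, 9.8 kcal/mol at B3LYP-D3(BJ)/def2-TZVP, 12.8 kcal/mol at ωB97X-D/6-311+G(d,p), 11.3 kcal/mol at ωB97X-D/def2-SVP and 12.3 kcal/mol at ωB97M-V/def2-TZVP. How does each compare with the level that produced the geometries? Set against B3LYP-D3(BJ)/def2-SVP, B3LYP-D3(BJ)/def2-TZVP//B3LYP-D3(BJ)/def2-SVP raises the barrier, counted from the separated molecules, by 2.8 kcal/mol; both barriers are in electronic energy in the gas phase. The second pairing runs as follows: set against B3LYP-D3(BJ)/def2-SVP, ωB97X-D/def2-SVP//B3LYP-D3(BJ)/def2-SVP raises the barrier, counted from the separated molecules, by 4.3 kcal/mol; both barriers are in electronic energy in the gas phase. A third pairing remains: set against B3LYP-D3(BJ)/def2-SVP, ωB97X-D/6-311+G(d,p)//B3LYP-D3(BJ)/def2-SVP raises the barrier, counted from the separated molecules, by 5.8 kcal/mol; both barriers are in electronic energy in the gas phase.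

Where does the step lead, once the ring has closed? The path ends with a -36.4 kcal/mol reaction energy in electronic energy between the minima at the two ends of the path at ωB97M-V/def2-TZVP//B3LYP-D3(BJ)/def2-SVP in the gas phase. The geometry's own level has a -30.2 kcal/mol reaction energy in electronic energy between the minima at the two ends of the path at B3LYP-D3(BJ)/def2-SVP in the gas phase.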